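A: How high is the barrier in this amide?

B: Start from the drawing.

`c1cc(ccc1C)S(=O)(=O)N1[C@@H:6]([C:7](=[O:2])[N:1]([CH2:5][C:3](=O)O)[CH3:8])[C@H:4](CC)C1=O`

A: Which bond turns?

B: C7-N1, the link between the carbonyl carbon C7 and the amide nitrogen N1. C7 carries O2 and the lactam ring carbon C6, and N1 carries the methyl group C8 and the methylene C5. C5-C3 leads to the acid group, with C3 bearing a carbonyl oxygen and a hydroxyl group.

What happens here is a turn around the bond from carbon to nitrogen in a tertiary amide.

A: And the rest of the molecule?

B: The lactam ring holds C4 and C6 side by side. C4 carries an ethyl group, and the ring nitrogen carries a tolyl sulfonyl group.

A: Where do the numbers come from?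

B: Both geometries and energies come from OrbMol v2 (a neural network potential).

A: What did the blind forecast say?

B: The forecaster had the structures, the kind of step and a remark on the starting form, and no number. It reasoned that turning about C7-N1 broke the overlap between the nitrogen lone pair and the carbonyl, which cost a substantial amount of energy in a simple tertiary amide, with no polar medium to favour the planar form. It judged that C6, attached to the electron-poor sulfonylated lactam nitrogen, strengthened donation from N1 and pushed the barrier up, while the branching at C6 crowded the nitrogen substituent beside it and strained the planar forms, and it took these effects to cancel roughly. It placed the acid arm on the side of O2 at the start, where the acid hydroxyl reached O2 through a hydrogen-bonded ring and the small methyl C8 sat comfortably facing the ring side. At the end, it thought, the larger arm faced the lactam and the sulfonyl group, lost its good contact with O2 and gained some crowding, which left the end above the start. It pictured the nitrogen pyramidalising at the saddle as resonance was lost, with the axis stretching.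

A: What did the calculation find for the barrier?

B: Counting starts at the starting form, in gas-phase electronic energy.

The path passes over a saddle point 19.0 kcal/mol above the start.

The barrier rests on one starting conformer.

On the barrier the forecaster gave 17.0 kcal/mol, which is 2.0 kcal/mol too low.

A: And the end of the turn?

B: The end lies 2.8 kcal/mol above the start. On the end minus the start the forecaster gave 2.0 kcal/mol, which is 0.8 kcal/mol too low. The same saddle point gives 16.2 kcal/mol for the reverse step.

A: Which groups change sides?

B: C5 and C8 trade places: C5 is on the side of O2 before the turn, C8 after the turn. The torsion O2-C7-N1-C8 moves from about 170° through 65° in the transition structure to about 5°. At the saddle point the torsion angle O2-C7-N1-C5 comes to -64°; it is about 10° before the turn and about -170° after the turn.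

A: What does the nitrogen do on the way?

B: At the saddle point C5 and C8 straddle the carbonyl plane and lean toward O2. The angle sum at N1 goes from 358° before the turn to about 335° at the saddle point and to 360° after the turn.

A: And the axis itself?

B: Before the turn C7-N1 is 1.36 Å, at the saddle point 1.43 Å, after the turn 1.36 Å. On the axis at the saddle point the forecaster said 1.44 Å, which is 0.01 Å too long. C7-C6 runs from 1.53 Å through 1.51 Å in the transition structure to 1.53 Å.

A: Does anything else move?

B: The group joined through C6-C7 turns as well. The torsion C4-C6-C7-O2 is about -25° before the turn, -65° at the transition state and about -30° after the turn. C5-C3 turns as well on the way.

A: How much of the turn did the run cover?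

B: Only one of the two paths over the top was computed.

A: And what stands behind the energies?

B: OrbMol v2 aims to copy ωB97M-V in def2-TZVPD.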